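I look at the bonds that have to be made and broken in `C[N+:7]([CH-:2][C:3](F)=[CH2:6])=[CH2:8]>>C[N:7]1[CH:2]=[C:3](F)[CH2:6][CH2:8]1`. C8-C6 forms. That is the one new bond, and it joins the two methylene ends, C6 and C8. N7-C8 drops to a single bond. C3-C6 drops to a single bond. C2-C3 rises to a double bond. No bond breaks outright. In the reactant, N7 bears a positive formal charge and C2 a negative one. The product, `CN1C=C(F)CC1`, has a five-membered ring and neither charge.

Now the one change. The fluoro member carries fluorine on C3. Its partner is `CC(C)(C)O[C:3](=[CH2:6])[CH-:2][N+:7](C)=[CH2:8]>>CC(C)(C)O[C:3]1=[CH:2][N:7](C)[CH2:8][CH2:6]1`, with a tert-butoxy group on that same atom. The methyl group on N7 stays in both. Where does the varied group sit? On C3, an atom of two changing bonds, C2-C3 and C3-C6. C3 is also next to C6, one end of the new bond. The group's own bond to C3 stays.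

Three things are open. How high is the barrier in each member? How far has C8-C6 come at each transition state? Where does each step end?

I start with the barrier. Energies are given in electronic energy at ωB97M-V/def2-TZVP//B3LYP-D3(BJ)/def2-SVP in the gas phase, unless something else is named, and a barrier is counted from the reactant at its lowest located minimum. For the swap on C3, from the tert-butoxy member to the fluoro member the barrier in electronic energy above the reactant at its lowest located minimum at ωB97M-V/def2-TZVP//B3LYP-D3(BJ)/def2-SVP in the gas phase goes up by 2.4 kcal/mol, from 9.5 kcal/mol to 11.9 kcal/mol.

Now the transition states. I follow the new bond, and I need a scale for it: the bond orders are of Wiberg's kind, in the IAO basis, at B3LYP-D3(BJ)/def2-SVP. How far has C8-C6 come in each member? The share of its change in bond order that C8-C6 has made at the transition state of the tert-butoxy member, 31%, and that at the transition state of the fluoro member, 34%, are about the same. Where do the two saddle points sit on the path? The transition state is early in both members.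

Then the end of the step. The tert-butoxy product is `C[N:7]1[CH:2]=[C:3](OC(C)(C)C)[CH2:6][CH2:8]1`. The two products differ in the group on C3 alone. What energy separates each reactant from its ring? The reaction energy in electronic energy between the separate, relaxed molecules of the two sides at ωB97M-V/def2-TZVP//B3LYP-D3(BJ)/def2-SVP in the gas phase for the fluoro member, -37.9 kcal/mol, is higher than that for the tert-butoxy member, -41.8 kcal/mol.

Once again I take the two barriers, now with the method behind the geometries. The barrier in electronic energy above the reactant at its lowest located minimum at B3LYP-D3(BJ)/def2-SVP in the gas phase for the fluoro member, 12.8 kcal/mol, is higher than that for the tert-butoxy member, 10.1 kcal/mol.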